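What sits on the reacting atoms of `C[C:3](C)=[CH2:6].N=[C:8]=[N:2][NH:9]N>>[H]/N=[C:8](\[N:2]=[N:9]\N)[C:3](C)(C)[CH3:6]`? C3 carries two methyl groups and is double-bonded to C6, a methylene end with two hydrogens of its own. C8 stands between an imino group and N2, with a double bond to each. N2 is joined to N9, and N9 bears an amino group and H9, the hydrogen that changes its place.

What has to happen can be read by comparing the two sides. C3-C8 forms, C6-H9 forms and N9-H9 breaks. C3-C6 drops to a single bond, C8-N2 drops to a single bond, and N2-N9 rises to a double bond. C3 ends up bearing three methyl groups, one of them the former methylene end. All these changes belong to the same step, and at the saddle point the reacting atoms form a ring of six atoms.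

What does a height for that saddle point rest on? The saddle point and the minima on both sides were optimised at B3LYP-D3(BJ)/def2-SVP, and three other levels are single points on those geometries. How far does the barrier differ from level to level, with the geometries held? And how high is it at each one?

Before any energy means anything, its terms have to be fixed. What follows is electronic energy at B3LYP-D3(BJ)/def2-SVP in the gas phase wherever nothing else is named, with each barrier counted from the separated molecules.

The first level to test keeps the same basis set. Going from B3LYP-D3(BJ)/def2-SVP to B3LYP/def2-SVP//B3LYP-D3(BJ)/def2-SVP, in electronic energy in the gas phase, raises the barrier, counted from the separated molecules, by 8.1 kcal/mol. What of a level that changes functional and basis set at once? Going from B3LYP-D3(BJ)/def2-SVP to M06-2X/def2-TZVP//B3LYP-D3(BJ)/def2-SVP, in electronic energy in the gas phase, raises the barrier, counted from the separated molecules, by 10.0 kcal/mol. And a further name, with the same basis set as that one? Going from B3LYP-D3(BJ)/def2-SVP to ωB97M-V/def2-TZVP//B3LYP-D3(BJ)/def2-SVP, in electronic energy in the gas phase, raises the barrier, counted from the separated molecules, by 10.6 kcal/mol.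

A shift alone leaves open the height it starts from, and a careful reader asks for each barrier in its own right. The barrier in electronic energy above the separated molecules in the gas phase, always with the saddle point and the minima on both sides as optimised at B3LYP-D3(BJ)/def2-SVP, comes to 21.8 kcal/mol at B3LYP-D3(BJ)/def2-SVP, 29.9 kcal/mol at B3LYP/def2-SVP, 31.8 kcal/mol at M06-2X/def2-TZVP and 32.4 kcal/mol at ωB97M-V/def2-TZVP.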